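`COC[N:1]=[N+:5]=[N-:6].CCS(=O)(=O)[C:2]#[N:3]`

Two bonds have to be made, N1-C2 and N6-N3, and no bond is drawn as broken in the reaction `COC[N:1]=[N+:5]=[N-:6].CCS(=O)(=O)[C:2]#[N:3]>>CCS(=O)(=O)[c:2]1[n:1](COC)[n:5][n:6][n:3]1`. On the left stand the azide `COC[N:1]=[N+:5]=[N-:6]` and the cyano compound `CCS(=O)(=O)[C:2]#[N:3]`. In the azide a chain of three nitrogen atoms runs N1, N5, N6: N1 carries the methoxymethyl group, N5 bears the formal positive charge and N6 the formal negative charge. In the cyano compound C2 is bonded to the sulfur of the ethylsulfonyl group and triply bonded to the terminal atom N3. The sulfur also carries two oxygen atoms and the ethyl group. N1 has to attach to C2 and N6 has to attach to N3, so a ring closes through N1, N5, N6, N3 and C2. The bonds N5-N6 and C2-N3 stay in place as members of that ring. Each substituent keeps its atom, the methoxymethyl group on N1 and the ethylsulfonyl group on C2. The product `CCS(=O)(=O)[c:2]1[n:3][n:6][n:5][n:1]1COC` holds a five-membered ring of one carbon atom and four nitrogen atoms, where neither starting molecule holds a ring. That ring runs C2, N1, N5, N6, N3 and back to C2, so N1 and N3 are both neighbours of C2. As drawn, from left to right, this step is a 1,3-dipolar cycloaddition of an organic azide to a cyano group. The path has a single stage.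

To follow the path, two conventions are needed. The level is B3LYP-D3(BJ)/def2-SVP in the gas phase, the energies are given in electronic energy and a barrier is counted from the complex of the two partners, unless something else is named. Bond orders are Wiberg bond orders in the IAO basis. The atoms to watch on the climb are N1 and C2 on one side, N6 and N3 on the other. 26% into the stretch of the path in which the bonds change, the electronic energy at B3LYP-D3(BJ)/def2-SVP in the gas phase stands at 12.6 kcal/mol above the complex of the two partners; N1-C2 is 2.05 Å long (bond order 0.25), N6-N3 is 2.49 Å long (0.12).

Where does the transition state lie? The transition state lies at 41% of the stretch of the path in which the bonds change. What do N1-C2 and N6-N3 look like there? 41% into the stretch of the path in which the bonds change, the electronic energy at B3LYP-D3(BJ)/def2-SVP in the gas phase stands at 15.3 kcal/mol above the complex of the two partners; N1-C2 is 1.84 Å long (bond order 0.45), N6-N3 is 2.34 Å long (0.25). How high is the barrier? The calculation gives a barrier that comes to 15.3 kcal/mol above the complex of the two partners, in electronic energy at B3LYP-D3(BJ)/def2-SVP in the gas phase. Beside it stands a barrier that comes to 19.9 kcal/mol above the complex of the two partners, in electronic energy at ωB97M-V/def2-TZVP//B3LYP-D3(BJ)/def2-SVP in the gas phase. Is this transition state early or late? Early or late is judged here by the bond orders: on average the two forming bonds have come 27% of their way at the transition state (early under 40%, late over 60%), which makes it early; the place on the way, in per cent of the stretch, is a second measure.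

On the far side of the saddle point, the bonds to look at are N1-C2 and N6-N3 once more. 73% into the stretch of the path in which the bonds change, the electronic energy at B3LYP-D3(BJ)/def2-SVP in the gas phase stands at 0.8 kcal/mol below the complex of the two partners; N1-C2 is 1.45 Å long (bond order 1.00), N6-N3 is 1.92 Å long (0.72). The path goes on beyond the point at 73% of that stretch: the energy there is still 31.0 kcal/mol above the minimum at the product end of the path. The calculation finds for the whole step a reaction energy that comes to -31.8 kcal/mol between the minima at the two ends of the path, in electronic energy at B3LYP-D3(BJ)/def2-SVP in the gas phase.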